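`[CH:9]#[N+:6][NH-:5].O=[N+]([O-])/[CH:8]=[CH:4]/C1CC1`

Which bonds, named by the labels C9, C4, N5 and C8, have to be made, and which broken, in `[CH:9]#[N+:6][NH-:5].O=[N+]([O-])/[CH:8]=[CH:4]/C1CC1>>O=[N+]([O-])[C@H:8]1[NH:5][N:6]=[CH:9][C@@H:4]1C1CC1`?

The step drawn here, read from left to right, is a 1,3-dipolar cycloaddition of a nitrile imine to an alkene.

Two bonds form: C9-C4 and N5-C8. No pair of atoms bonded on the left stands unbonded on the right.

What are the two molecules on the left? One is the nitrile imine, a chain of three atoms. C9 carries a hydrogen and a triple bond to N6; N6 bears the formal positive charge; N5 carries a hydrogen and bears the formal negative charge. The other is an alkene with its double bond between C4 and C8, and its two substituents are drawn trans.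

Which end of one molecule meets which end of the other? The new bond C9-C4 ends at the carbon with the cyclopropyl group. The new bond N5-C8 ends at the carbon with the nitro group.

What stands on the right? One molecule, a five-membered ring with two neighbouring nitrogens. C9-N6 is drawn as a double bond there, and C4-C8 drops to a single bond. The formal charges on N6 and N5 are gone. C8 and C4 are drawn as stereocentres, each with one hydrogen.

For both reaction energies the reactant side's energy is taken off the product side's: a difference between the separate, relaxed molecules of the two sides; the level is B3LYP-D3(BJ)/def2-SVP in the gas phase, for geometries and harmonic frequencies too; the class is one in which two molecules become one.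

A correction of +5.9 kcal/mol leads from this step's reaction energy of -63.7 kcal/mol in electronic energy to -57.8 kcal/mol with zero-point energy.

Zero-point energy is what vibrations hold even at absolute zero; two molecules end as one, so free motion has turned into further vibrations, and the product side holds more zero-point energy.

Whatever the class, over 22,029 computed steps in which two molecules become one, the largest with 28 non-hydrogen atoms, +4.5 kcal/mol is the median correction, and from +3.4 kcal/mol to +5.6 kcal/mol lie four in five; a step of an unknown class can go by this: add 4.5 kcal/mol to its electronic reaction energy, give or take 1.1 kcal/mol. That margin comes from the classes counted, most of them cycloadditions, and holds less often outside them.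

Among 324 counted steps of this class the median correction is +5.7 kcal/mol; +4.5 kcal/mol to +6.3 kcal/mol holds four in five; this step's own correction lies inside that range.

The class's rule gives a further step's reaction energy with zero-point energy as its electronic reaction energy plus 5.7 kcal/mol, give or take 1.2 kcal/mol (how far that range reaches from its median); both margins are on the correction between the two kinds of energy, neither on the level's own error.

Here the rule by the count of molecules yields -59.2 kcal/mol and the calculation -57.8 kcal/mol: a gap of 1.4 kcal/mol, outside that rule's margin of 1.1 kcal/mol.

The class's rule on this step: -63.7 kcal/mol plus 5.7 kcal/mol gives -58.0 kcal/mol, 0.2 kcal/mol from the computed -57.8 kcal/mol, inside the class's margin of 1.2 kcal/mol; the nearer estimate is the class's.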